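What does changing the chain on the alkyne do to the barrier when ethyl azide adds to it?

Let us take this slowly, and begin with the drawing, not with any energy. The azide is `CC[N:2]=[N+:5]=[N-:6]`: its ethyl group sits on N2, N5 stands in the middle, and N6 is the open end. One alkyne is `FC(F)(F)OC[C:1]#[CH:3]`. C3 carries a hydrogen, C1 carries a methylene, and that methylene bears the trifluoromethoxy group. The other alkyne is `COC(=O)CC[C:1]#[CH:3]`. Here C1 again carries a methylene, and that methylene bears the (methoxycarbonyl)methyl group. Each group therefore sits further off, one atom beyond the neighbour of a reacting carbon. The rest of both molecules is the same.

Now write out the step for the trifluoromethoxy member: `CC[N:2]=[N+:5]=[N-:6].FC(F)(F)OC[C:1]#[CH:3]>>CC[n:2]1[n:5][n:6][c:1](COC(F)(F)F)[cH:3]1`. N2-C3 forms, N6-C1 forms, and a five-membered ring closes. The other member makes the same two bonds.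

What could such a remote group do to the triple bond? Here is how a forecaster reasoned from the structures alone. The forecaster reasoned that both groups would act on the triple bond inductively alone. It expected the trifluoromethoxy group to pull hard from one carbon away and to lower the alkyne's empty orbital. The forecaster thought the ester group would pull more weakly from two saturated carbons away. The forecaster concluded that the trifluoromethoxy member would have the lower barrier. It guessed a figure for the gap too, and it reasoned that both effects would be inductive and remote.

Unless the sentence names something else, read every energy as electronic energy at ωB97M-V/def2-TZVP on geometries from B3LYP-D3(BJ)/def2-SVP in the gas phase and every barrier as measured from the separated molecules. The blind forecast that the trifluoromethoxy member would have the lower barrier holds: the barrier in electronic energy above the separated molecules at ωB97M-V/def2-TZVP//B3LYP-D3(BJ)/def2-SVP in the gas phase for the (methoxycarbonyl)methyl member, 19.4 kcal/mol, is higher than that for the trifluoromethoxy member, 16.6 kcal/mol. On the size of the gap, the blind forecast of 1.2 kcal/mol for the gap by which the trifluoromethoxy member would lie below the other, both barriers taken in electronic energy above the separated molecules at ωB97M-V/def2-TZVP//B3LYP-D3(BJ)/def2-SVP in the gas phase, came out 1.6 kcal/mol too small, which counts as a hit. Going from one chain to the other, the barrier in electronic energy above the separated molecules at ωB97M-V/def2-TZVP//B3LYP-D3(BJ)/def2-SVP in the gas phase of the (methoxycarbonyl)methyl member lies 2.8 kcal/mol above that of the trifluoromethoxy member.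

Now look at each transition state, one bond at a time. By bond order is meant the Wiberg bond order in the IAO basis, at B3LYP-D3(BJ)/def2-SVP. The chain hangs on C1. The bond to ask about is N6-C1, and then N2-C3. In the optimised structures, N6-C1 at the transition state of the trifluoromethoxy member, 2.26 Å, is longer than N2-C3, 2.14 Å, and N2-C3 at the transition state of the (methoxycarbonyl)methyl member, 2.14 Å, is shorter than N6-C1, 2.24 Å. Setting the pair side by side, the two members are about the same in the N2-C3 distance, the N6-C1 distance, the share of its change in bond order that N2-C3 has made and the share of its change in bond order that N6-C1 has made, all at the transition state.

How far has each bond come within its own member? At the transition state of the trifluoromethoxy member, N2-C3 and N6-C1 are about equally far along, and at the transition state of the (methoxycarbonyl)methyl member, N2-C3 and N6-C1 are about equally far along. And where on the path does the saddle point stand? In the calculation, the transition state is early in both members.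

Where does the step end? The products are `CCn1cc(COC(F)(F)F)nn1` and `CCn1cc(CCC(=O)OC)nn1`. Between them, the reaction energy in electronic energy between the separate, relaxed molecules of the two sides at ωB97M-V/def2-TZVP//B3LYP-D3(BJ)/def2-SVP in the gas phase for the trifluoromethoxy member, -78.7 kcal/mol, is lower than that for the (methoxycarbonyl)methyl member, -76.9 kcal/mol.

One comparison of barriers remains: the barrier in electronic energy above the separated molecules at B3LYP-D3(BJ)/def2-SVP in the gas phase for the trifluoromethoxy member, 11.1 kcal/mol, is lower than that for the (methoxycarbonyl)methyl member, 12.8 kcal/mol.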